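Bonds to make and break, reading `CC[C:5]#[N+:9][N-:6][C:3](C)=[CH2:4]>>CC[C:5]1=[N:9][N:6]=[C:3](C)[CH2:4]1`: C5-C4 is the one new bond, and no bond breaks outright. The rest is a rewriting of the bonds already there. N6-C3 rises to a double bond, C3-C4 drops to a single bond, and C5-N9 is drawn triple on the left and double on the right. The left side carries a formal plus on N9 and a formal minus on N6; the right side carries neither. The left side is an open chain with an ethyl group on C5, a methyl group on C3 and a methylene end at C4. On the right, C5, N9, N6, C3 and C4 make up a five-membered ring.

The step drawn here, read from left to right, is a 1,5-electrocyclisation of an N-vinyl nitrile imine.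

The saddle point and the minima on both sides were optimised at B3LYP-D3(BJ)/def2-SVP, and every other level in these notes is a single point on those geometries. Two things to pin down: how high is the barrier to forming C5-C4, and what does that number become at the other levels?

Convention for these notes: what follows is electronic energy at B3LYP-D3(BJ)/def2-SVP in the gas phase wherever nothing else is named, with each barrier counted from the reactant at its lowest located minimum.

For this step the calculation finds a barrier of 17.4 kcal/mol at B3LYP-D3(BJ)/def2-SVP in the gas phase, in electronic energy, above the reactant at its lowest located minimum. Going from reactant to product, the step comes with a -39.9 kcal/mol reaction energy at B3LYP-D3(BJ)/def2-SVP in the gas phase, in electronic energy, between the reactant and the product, each at its lowest located minimum.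

Next, another functional and basis set on those same geometries: what comes out at M06-2X/6-31G(d)? Here the step has a barrier of 16.7 kcal/mol at M06-2X/6-31G(d)//B3LYP-D3(BJ)/def2-SVP in the gas phase, in electronic energy, above the reactant at its lowest located minimum. Its energy balance is a -49.2 kcal/mol reaction energy at M06-2X/6-31G(d)//B3LYP-D3(BJ)/def2-SVP in the gas phase, in electronic energy, between the reactant and the product, each at its lowest located minimum. From B3LYP-D3(BJ)/def2-SVP to M06-2X/6-31G(d)//B3LYP-D3(BJ)/def2-SVP the barrier, counted from the reactant at its lowest located minimum, moves by 0.7 kcal/mol, which counts as about the same; both barriers are in electronic energy in the gas phase.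

Then the basis set gets swapped: what comes out at M06-2X/def2-TZVP? This single point gives the step a barrier of 18.0 kcal/mol at M06-2X/def2-TZVP//B3LYP-D3(BJ)/def2-SVP in the gas phase, in electronic energy, above the reactant at its lowest located minimum. Its energy balance is a -45.3 kcal/mol reaction energy at M06-2X/def2-TZVP//B3LYP-D3(BJ)/def2-SVP in the gas phase, in electronic energy, between the reactant and the product, each at its lowest located minimum. From B3LYP-D3(BJ)/def2-SVP to M06-2X/def2-TZVP//B3LYP-D3(BJ)/def2-SVP the barrier, counted from the reactant at its lowest located minimum, moves by 0.6 kcal/mol, which counts as about the same; both barriers are in electronic energy in the gas phase.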